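The question is how high the barrier of the step `C[Si](C)(C)c1cccc[c:2]1-[c:9]1[n:4][o:6][c:3](=O)[o:8]1>>C[Si](C)(C)c1cccc[c:2]1[N:4]=[C:9]=[O:8].O=[C:3]=[O:6]` is and how far each changing bond has come at its transition state. The forecaster could see the drawn structures and the bonds that change, and it could see no number of the calculation. As drawn, from left to right, this step is a loss of carbon dioxide from a dioxazolone to an isocyanate (the Lossen type). The reactant holds a five-membered ring of two carbons, two oxygens and one nitrogen, with one further oxygen doubly bonded outside the ring. That outer oxygen stands on C3, and the ring atoms run C9, N4, O6, C3, O8. An aryl ring is joined through C2 to C9, and a trimethylsilyl group stands on the aryl carbon next to C2. In the products C2 is bonded to N4, N4 to C9 and C9 to O8, which makes the isocyanate, and C3 leaves with O6 as carbon dioxide. Reading the two sides against each other, C2-N4 forms, while C2-C9, N4-O6 and C3-O8 break.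

The forecaster reasoned that N4-O6 was the weakest bond of the ring and that its stretch would be the rate-determining motion. It reasoned that this cleavage would create an electron-poor nitrogen, and that this nitrogen would pull the aryl group over from C9. The forecaster thought that the aryl pi system could bridge C9 and N4 in a three-center arrangement. It reasoned that the trimethylsilyl group would modestly assist the migration and lower the barrier a little. Loss of carbon dioxide from C3 was expected to come with little extra cost. The forecaster pictured nitrene-like character in the transition state and expected a barrier of the kind that demands heating. At the transition state N4-O6 should be substantially broken but still not fully broken, and C2-N4 should be only beginning to form. Aryl migration should lag behind the cleavage of N4-O6. The forecaster concluded that bond breaking well advanced beside partial bond formation would make the transition state central.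

In the calculation, the path has a single stage. Its transition state has a single imaginary frequency of 458i cm-1. Inside that mode, N4-O6 makes up 42% of the stretching of the four forming and breaking bonds in the imaginary mode, and C3-O8 makes up 36% of the stretching of the four forming and breaking bonds in the imaginary mode. For the bonds at C2, C2-N4 makes up 21% of the stretching of the four forming and breaking bonds in the imaginary mode, and C2-C9 makes up 1% of the stretching of the four forming and breaking bonds in the imaginary mode.

Now the energy. Barriers are counted from the minimum at the reactant end of the path; unless something else is named they are given in free energy (harmonic, 1 M), in the gas phase, at ωB97M-V/def2-TZVP//B3LYP-D3(BJ)/def2-SVP. The calculation gives a barrier of 37.6 kcal/mol in free energy (harmonic, 1 M) above the minimum at the reactant end of the path at ωB97M-V/def2-TZVP//B3LYP-D3(BJ)/def2-SVP in the gas phase. The blind forecast of 32.0 kcal/mol for the barrier in free energy (harmonic, 1 M) above the minimum at the reactant end of the path at ωB97M-V/def2-TZVP//B3LYP-D3(BJ)/def2-SVP in the gas phase lies 5.6 kcal/mol under the calculated value. Across the whole step the balance comes to a -50.8 kcal/mol reaction energy in free energy (harmonic, 1 M) between the minima at the two ends of the path at ωB97M-V/def2-TZVP//B3LYP-D3(BJ)/def2-SVP in the gas phase.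

Next the geometry of the ring. The path opens with N4-O6 measuring 1.41 Å at the reactant end of the path. The saddle point shows N4-O6 measuring 1.96 Å at the transition state. The forecast of 1.85 Å for N4-O6 is 0.11 Å shorter than the calculated value and counts as a hit. The bond that forms ends up as C2-N4 measuring 1.39 Å at the product end of the path, and its distance in the optimised saddle structure is C2-N4 measuring 2.14 Å at the transition state. For this new bond, the forecast of 2.15 Å for C2-N4 is 0.01 Å longer than the calculated value and counts as a hit. Two other bonds start as C3-O8 measuring 1.38 Å at the reactant end of the path and C2-C9 measuring 1.46 Å. At the top of the path the structure has C3-O8 measuring 2.02 Å at the transition state and C2-C9 measuring 1.53 Å.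

What remains is the electronic side of that structure. The charges are IAO charges and the bond orders are of Wiberg's kind, in the IAO basis, at B3LYP-D3(BJ)/def2-SVP. The two ring bonds that break show N4-O6 with a bond order of 0.34 at the transition state and C3-O8 with a bond order of 0.26. The bonds at C2 show C2-C9 with a bond order of 0.84 and C2-N4 with a bond order of 0.19. Within the isocyanate and carbon dioxide units the calculation has C9-O8 with a bond order of 1.46 and O6-C3 with a bond order of 1.64. The two ring oxygens start as O6 with a charge of -0.21 e at the reactant end of the path and O8 with a charge of -0.30 e. Then come O6 with a charge of -0.32 e at the transition state and O8 with a charge of -0.45 e.

Progress bond by bond completes the answer. N4-O6 has made 66% of its change in bond order, and C3-O8 has made 74% of its change in bond order. On the aryl carbon, C2-N4 has made 17% of its change in bond order, and C2-C9 has made 22% of its change in bond order. The four forming and breaking bonds have made 45% of their change in bond order on average. The blind forecast that the transition state would be central holds: the transition state is central.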